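`COC(=O)[N-:7]/[N+:5](C)=[N:6]/C.C1CC1[C:9]#[CH:2]`

The reacting end of the first reactant is a chain of three nitrogen atoms, N7, N5 and N6. N7 bears the methoxycarbonyl group and a formal negative charge. N5, the central atom of the chain, bears a methyl group and a formal positive charge. N6 bears a methyl group and is joined to N5 by a double bond. The second reactant is a terminal alkyne: C9 is bonded to a carbon of the three-membered cyclopropyl ring, and C2 bears a hydrogen atom. The reaction as drawn is `COC(=O)[N-:7]/[N+:5](C)=[N:6]/C.C1CC1[C:9]#[CH:2]>>COC(=O)[N:7]1[N:5](C)[N:6](C)[C:9](C2CC2)=[CH:2]1`. As drawn, from left to right, this step is a 1,3-dipolar cycloaddition of an azimine to an alkyne.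

Two bonds form, N6-C9 and N7-C2, so the two ends of the nitrogen chain are tied to the two alkyne carbons. The product holds a five-membered ring. Going round it, N7 is bonded to N5, N5 to N6, N6 to C9, C9 to C2 and C2 back to N7. N6-N5 drops to a single bond, and C9-C2 is drawn as a double bond in the ring. The formal charges on N7 and N5 are absent from the product as drawn. The methoxycarbonyl group stays on N7, the methyl groups stay on N5 and N6, the cyclopropyl group stays on C9, and C2 keeps its hydrogen atom.

For the energies that follow, the level is B3LYP-D3(BJ)/def2-SVP in the gas phase and the energies are given in electronic energy, unless something else is named; a barrier is counted from the complex of the two partners. The bond orders are of Wiberg's kind, in the IAO basis. Along the path, the two atom pairs to watch are N6 with C9 and N7 with C2. At 25% of the stretch of the path in which the bonds change the electronic energy at B3LYP-D3(BJ)/def2-SVP in the gas phase is 15.4 kcal/mol above the complex of the two partners, with N6-C9 at 2.38 Å (bond order 0.16), N7-C2 at 2.32 Å (0.16).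

Where does the transition state lie? The transition state lies at 41% of the stretch of the path in which the bonds change, and judged by how far the bond changes have come, the transition state is early. How far apart do N6 and C9, and N7 and C2, stand at that point? At 41% of the stretch of the path in which the bonds change the electronic energy at B3LYP-D3(BJ)/def2-SVP in the gas phase is 17.8 kcal/mol above the complex of the two partners, with N6-C9 at 2.20 Å (bond order 0.31), N7-C2 at 2.13 Å (0.32). How high is the barrier? The calculation gives a barrier of 17.8 kcal/mol in electronic energy above the complex of the two partners at B3LYP-D3(BJ)/def2-SVP in the gas phase. Beside it stands a barrier of 20.6 kcal/mol in electronic energy above the complex of the two partners at ωB97M-V/def2-TZVP//B3LYP-D3(BJ)/def2-SVP in the gas phase. Along the path the bonds change in one stage.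

Past the saddle point, N6 with C9 and N7 with C2 are the atoms to look at once again. At 99% of the stretch of the path in which the bonds change the electronic energy at B3LYP-D3(BJ)/def2-SVP in the gas phase is 31.9 kcal/mol below the complex of the two partners, with N6-C9 at 1.48 Å (bond order 1.03), N7-C2 at 1.50 Å (0.95). The point at 99% of that stretch is not the path's end: its energy stands 15.2 kcal/mol above the minimum at the product end of the path. For the whole path, the calculation finds a -47.1 kcal/mol reaction energy in electronic energy between the minima at the two ends of the path at B3LYP-D3(BJ)/def2-SVP in the gas phase.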